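Look with me at the reaction as drawn: `c1(Oc2c(C(C)C)cc(c([C:8]#[CH:5])c2)OC)c(N)nc(nc1)N.c1(ccc(F)cc1)C[N:4]=[N+:6]=[N-:9]>>c1(Oc2c(cc(OC)c(c2)-[c:8]2[cH:5][n:4](Cc3ccc(F)cc3)[n:6][n:9]2)C(C)C)c(nc(nc1)N)N`. What sits on the reacting atoms? C8 carries a substituted benzene ring, and C5 carries only its hydrogen. On that ring, the carbon next to the one bearing C8 holds the methoxy group. The isopropyl group stands para to the carbon bearing C8, and the oxygen that links the diaminopyrimidine ring stands meta to it. Now the other reactant. N4 bears the methylene group of the fluorobenzyl unit, and N6 and N9 carry no substituent. As drawn, N6 has the positive formal charge and N9 the negative one.

The drawing shows a cycloaddition of an azide to a terminal alkyne that gives the 1,4-triazole.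

Which bonds have to form? C5-N4 is one new bond and C8-N9 is the other. In the product the two molecules share a five-membered ring. Does anything break? No bond breaks outright. C5-C8, N4-N6 and N6-N9 remain as links of that ring. In the reactants, C5-C8 is drawn as a triple bond, and N4-N6 and N6-N9 as double bonds.

That leaves you with some open questions. How close are the reacting atoms at the saddle point? Which of the new bonds has come further? What has become of the drawn multiple bonds? And how high is the climb? Both geometries and energies rest on the neural network potential OrbMol v2. The potential stands in for ωB97M-V with def2-TZVPD. A small network taught on like steps at the potential's target DFT level corrected geometries and energies alike.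

Take the distances. C5-N4 in the transition structure, 2.10 Å, is shorter than C8-N9, 2.20 Å. Set these against C5-N4 at 1.35 Å in the path's last minimum and C8-N9 at 1.37 Å at the product end of the path.

Next, the bonds themselves. GFN2-xTB provided the Wiberg bond orders and the charges. For the new bonds you read a C5-N4 bond order of 0.28 in the transition structure and a C8-N9 bond order of 0.24. And the drawn multiple bonds? Here you find a C5-C8 bond order of 2.53, an N4-N6 bond order of 1.45 and an N6-N9 bond order of 2.10.

Now, how high is the climb? Counting starts at the separated molecules, in gas-phase electronic energy. In the calculation this step has a barrier that comes to 18.2 kcal/mol. The path was followed from a single starting conformer.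

And where do the products stand? The computed step carries a reaction energy that comes to -77.5 kcal/mol between the separate, relaxed molecules of both sides.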